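`C[n:2]1cc[cH:9][cH:4]1`

Note to self on the pyrrole pair. The single change is the group on N2: a methyl group in `Cn1cccc1`, a hydrogen in `c1cc[nH]c1`. Everything else in the ring is drawn alike. The step is a hydrogen shift between neighbouring ring carbons, written for the methyl member as `C[n:2]1cc[cH:9][cH:4]1>>C[N:2]1[CH+]C=[C-:9][CH2:4]1` and for the hydrogen member as `c1c[nH:2][cH:4][cH:9]1>>C1=[C-:9][CH2:4][NH:2][CH+]1`.

Reading the structures: H9 starts on C9. The bond C9-H9 breaks, and the bond C4-H9 forms. The three reacting atoms C4, C9 and H9 make a three-membered ring at the transition state. In the product as drawn, C9 carries a formal negative charge, and the ring carbon on the other side of N2 carries a formal positive charge.

Where does the varied group sit? N2 itself gets no new bond to H9 and gives none up. N2 is bonded to C4, the carbon that receives H9, so the change is next to a reacting atom.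

Questions to keep open. How high is the climb for such a shift? What does the methyl group do to it? How far has H9 moved at the top?

Conventions for the energies: the level is ωB97M-V/def2-TZVP//B3LYP-D3(BJ)/def2-SVP in the gas phase and the energies are given in electronic energy, unless something else is named; a barrier is counted from the minimum at the reactant end of the path. With the two members side by side, the barrier for the hydrogen member, 73.5 kcal/mol, and that for the methyl member, 73.6 kcal/mol, are about the same.

Now the transition states. For the bookkeeping, charges are IAO charges and bond orders are Wiberg bond orders in the IAO basis, at B3LYP-D3(BJ)/def2-SVP. C4 is the neighbour of N2. C4-H9 is the bond I ask about at the start: C4-H9 has covered 62% of the way to its product bond order at the transition state of the methyl member, and C4-H9 has covered 62% of the way to its product bond order at the transition state of the hydrogen member. Then the bond that H9 leaves: C9-H9 has covered 66% of the way to its product bond order at the transition state of the methyl member, and C9-H9 has covered 67% of the way to its product bond order at the transition state of the hydrogen member. Which of the two bonds has come further within each member? C9-H9 and C4-H9 are about equally far along at the transition state of the methyl member, and at the transition state of the hydrogen member, C9-H9 and C4-H9 are about equally far along.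

On the position along the path, the transition state is late in both members. Across progress and charges, this level finds that the two members are about the same in the share of its change in bond order that C4-H9 has made, the share of its change in bond order that C9-H9 has made, the charge on H9, the charge on C9 and the charge on C4, all at the transition state.

Where does the step end? The calculation finds that the reaction energy in electronic energy between the minima at the two ends of the path at ωB97M-V/def2-TZVP//B3LYP-D3(BJ)/def2-SVP in the gas phase for the hydrogen member, 64.1 kcal/mol, and that for the methyl member, 63.7 kcal/mol, are about the same.

Back to the question about the methyl group: at this level, the barrier at ωB97M-V/def2-TZVP of the methyl member and that of the hydrogen member lie 0.1 kcal/mol apart, which counts as about the same.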